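The reactant `CC(=O)[N:9]1[CH2:2][CH:6]=[C:3]1C1OCCO1` is built on a four-membered ring that holds one nitrogen and three carbons. N9 carries an acetyl group, and C3, its neighbour in the ring, carries a dioxolane ring through that ring's acetal carbon. C2 is a methylene end bonded to N9 and C6, and C6 bears one hydrogen and a double bond to C3. The step as drawn is `CC(=O)[N:9]1[CH2:2][CH:6]=[C:3]1C1OCCO1>>CC(=O)/[N:9]=[C:3](\C1OCCO1)[CH:6]=[CH2:2]`. As drawn, from left to right, this step is a ring opening of N-acyl-2-azetines to N-acyl-1-azadienes. The bond N9-C2 breaks. N9-C3 rises to a double bond, C6-C2 rises to a double bond, and C3-C6 drops to a single bond. A saddle point separates the two ends of this step. How high does it lie, and how many different numbers can be quoted as its barrier? Which choices move the number, and in which direction?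

Unless something else is named, an energy here is an electronic energy at ωB97M-V/def2-TZVP on geometries from B3LYP-D3(BJ)/def2-SVP in the gas phase and a barrier is counted from the reactant at its lowest located minimum. On that convention the step has a barrier that comes to 38.7 kcal/mol in electronic energy above the reactant at its lowest located minimum at ωB97M-V/def2-TZVP//B3LYP-D3(BJ)/def2-SVP in the gas phase. The same saddle point can be quoted in other kinds of energy, each built on the bare electronic energy. Beside that value stands a barrier that comes to 36.9 kcal/mol in electronic energy with zero-point energy above the reactant at its lowest located minimum at ωB97M-V/def2-TZVP//B3LYP-D3(BJ)/def2-SVP in the gas phase. The thermal terms of the next kind lead to a barrier that comes to 36.7 kcal/mol in enthalpy above the reactant at its lowest located minimum at ωB97M-V/def2-TZVP//B3LYP-D3(BJ)/def2-SVP in the gas phase. Then comes a barrier that comes to 37.6 kcal/mol in free energy (harmonic, 1 atm) above the reactant at its lowest located minimum at ωB97M-V/def2-TZVP//B3LYP-D3(BJ)/def2-SVP in the gas phase. The barrier, counted from the reactant at its lowest located minimum, falls by 1.1 kcal/mol when free energy (harmonic, 1 atm) takes the place of electronic energy at B3LYP-D3(BJ)/def2-SVP in the gas phase. The low vibrational modes can be treated in another way, and that choice brings a barrier that comes to 37.2 kcal/mol in free energy (low modes after Grimme, 1 atm) above the reactant at its lowest located minimum at ωB97M-V/def2-TZVP//B3LYP-D3(BJ)/def2-SVP in the gas phase. The standard state is the reference pressure or concentration to which a free energy refers each species. A change of that reference brings a barrier that comes to 37.6 kcal/mol in free energy (harmonic, 1 M) above the reactant at its lowest located minimum at ωB97M-V/def2-TZVP//B3LYP-D3(BJ)/def2-SVP in the gas phase for the first treatment of the modes and a barrier that comes to 37.2 kcal/mol in free energy (low modes after Grimme, 1 M) above the reactant at its lowest located minimum at ωB97M-V/def2-TZVP//B3LYP-D3(BJ)/def2-SVP in the gas phase for the second.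

A second kind of choice keeps all the geometries and changes only the method that evaluates the energy on them. Side by side, on the geometries optimised at B3LYP-D3(BJ)/def2-SVP, the saddle point's and those of the minima on both sides, the barrier in electronic energy above the reactant at its lowest located minimum in the gas phase comes to 35.9 kcal/mol at B3LYP-D3(BJ)/def2-SVP, 34.9 kcal/mol at B3LYP/6-31G(d), 40.2 kcal/mol at M06-2X/6-31G(d), 40.2 kcal/mol at ωB97X-D/def2-TZVP and 38.7 kcal/mol at ωB97M-V/def2-TZVP. In electronic energy in the gas phase, the change from B3LYP-D3(BJ)/def2-SVP to M06-2X/6-31G(d)//B3LYP-D3(BJ)/def2-SVP raises the barrier, counted from the reactant at its lowest located minimum, by 4.3 kcal/mol. Likewise, in electronic energy in the gas phase, the change from B3LYP-D3(BJ)/def2-SVP to ωB97X-D/def2-TZVP//B3LYP-D3(BJ)/def2-SVP raises the barrier, counted from the reactant at its lowest located minimum, by 4.3 kcal/mol.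

The step shows a reaction energy of -13.7 kcal/mol in electronic energy between the minima at the two ends of the path at B3LYP-D3(BJ)/def2-SVP in the gas phase. It has a reaction energy of -12.6 kcal/mol in electronic energy between the minima at the two ends of the path at ωB97M-V/def2-TZVP//B3LYP-D3(BJ)/def2-SVP in the gas phase.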